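At the reactant end of the path, before any bond has started to change, there are two molecules to look at, and the step as drawn is `C/[N:2]=[N+:5](\C)[N-:4]c1cccc(F)c1.FC(F)(F)[C:8]#[CH:6]>>C[N:2]1[N:5](C)[N:4](c2cccc(F)c2)[CH:6]=[C:8]1C(F)(F)F`. The step drawn here, read from left to right, is a 1,3-dipolar cycloaddition of an azimine to an alkyne.

Read the azimine `C/[N:2]=[N+:5](\C)[N-:4]c1cccc(F)c1` the way you read the name on a reagent bottle: from one end of its chain to the other. The chain is three nitrogens long, N2, N5 and N4. N2 carries a methyl group and is double-bonded to N5. N5, the middle nitrogen, carries a second methyl group and the formal positive charge. N4 carries the formal negative charge and an aryl group, a phenyl ring with one fluorine at the meta position. So the two ends of the chain are dressed differently, with a methyl group on N2 and the aryl group on N4.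

The alkyne `[CH:6]#[C:8]C(F)(F)F` has one reacting unit, the triple bond C8-C6. C8 bears the trifluoromethyl group, and C6 is the terminal carbon, with one hydrogen on it.

The labels say which end meets which. N2, the nitrogen with the methyl group, bonds to C8, the carbon with the trifluoromethyl group. N4, the nitrogen with the aryl group, bonds to C6, the carbon with the hydrogen. Two bonds form, N2-C8 and N4-C6. No bond breaks as drawn. N2-N5 drops to a single bond, and C8-C6 goes from a triple bond to a double bond. N5-N4 is drawn as a single bond at both ends of the step, but the formal charges on N5 and N4 are gone in the product.

That product is `C[N:2]1[C:8](C(F)(F)F)=[CH:6][N:4](c2cccc(F)c2)[N:5]1C`, a neutral ring that runs N2, N5, N4, C6, C8 and back to N2. Every group stays on the atom that brought it: methyl groups on the neighbours N2 and N5, the aryl group on N4, the hydrogen on C6, the trifluoromethyl group on C8. The double bond of the ring lies between C6 and C8. At the saddle point, N2, N5, N4, C6 and C8 are the reacting atoms, and they form a ring of five atoms.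

A bond's progress is the share made of its change in Wiberg bond order from end to end of the path; the energies, electronic, in the gas phase, at B3LYP-D3(BJ)/def2-SVP, count from the complex of the two partners. The barrier comes to 15.8 kcal/mol, the reaction energy to -47.5 kcal/mol. The saddle point in numbers: N2-C8 2.11 Å (bond order 0.35) and N4-C6 2.15 Å (bond order 0.33). There the two forming bonds have come 31% of their way on the mean; in its class, 158 steps computed alike, the median is 30% and eight of ten lie between 28% and 32%: this step lies at the upper edge of that span, within a point of its end. Up to a reaction energy of -51.5 kcal/mol, their median, these steps make up the more downhill half, with saddle points at a median of 29%; the other half at 30%: within a point of each other: in this class the two halves do not part; this step is of the less downhill half. Three classes, computed alike and ordered by their median reaction energies, each with that median and, behind it, the median of how far the bonds have come at its saddle points: this step's own class, 158 steps: -51.5 kcal/mol, 30%; 2,117 steps of the kind a Claisen-type [3,3]-sigmatropic rearrangement of an allyl vinyl or allyl aryl ether, sulfide or amine: -16.3 kcal/mol, 44%; 284 steps of the kind a four-electron ring opening of a 1-azetine: -6.2 kcal/mol, 46%. Within 2 points of the median of this step's class: there lie eight of ten or more of its steps, and so much a next step of the class has to allow for.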